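`C[S:1]c1c(F)c(F)c(F)c(F)c1F.C[C:7](=[O:8])[O:6][OH:3]`

The bonds to be made are S1-O3 and H3-O8, and the bonds to be broken are O3-H3 and O3-O6, in the reaction `C[S:1]c1c(F)c(F)c(F)c(F)c1F.C[C:7](=[O:8])[O:6][OH:3]>>C[S@@:1](c1c(F)c(F)c(F)c(F)c1F)=[O:3].C[C:7]([OH:8])=[O:6]`.

The step drawn here, read from left to right, is an oxidation of a sulfide or thiophene at sulfur by a peracid.

Which molecule carries the sulfur? S1 is a sulfur with two carbon neighbours: a methyl group on one side and a benzene ring on the other. Five of the ring's six carbons bear fluorine, and the sixth bears S1. In this molecule S1 has no bond to oxygen.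

Which molecule brings the oxygen? The partner is peracetic acid. A methyl group stands on C7, and C7 has a double bond to O8 and a single bond to O6. O6 is joined to O3, and O3 bears H3. O3-O6 is the one oxygen-oxygen bond in the drawn reactants.

What becomes of O3? O3-O6 breaks, O3-H3 breaks, and S1-O3 forms. O3 ends on sulfur, with its bonds to O6 and to H3 gone.

What becomes of H3 and of the rest of the peracid? H3 stays in the acid part of the system, where the new bond H3-O8 forms. C7-O8 drops to a single bond, and O6-C7 rises to a double bond. C7 keeps both of its oxygens and its methyl group.

What stands on the product side? The products are a sulfoxide, in which S1 now bears oxygen, methyl and ring and is drawn with one configuration, and acetic acid.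

On geometries from B3LYP-D3(BJ)/def2-SVP throughout: electronic energies in the gas phase, with barriers from the separated molecules.

At B3LYP-D3(BJ)/def2-SVP this step's barrier is 10.6 kcal/mol, at B3LYP-D3(BJ)/def2-TZVP 9.5 kcal/mol: a move by -1.1 kcal/mol.

Of its class 68 steps are computed alike: for them that move has a median of +0.6 kcal/mol, and eight of ten lie between -0.5 kcal/mol and +2.1 kcal/mol: this step lies under the lower end of that span.

Add the class's median to a barrier at B3LYP-D3(BJ)/def2-SVP: in eight of ten or more of these steps the sum lay within 1.5 kcal/mol of the barrier at B3LYP-D3(BJ)/def2-TZVP; on a next step of the class allow for as much.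

For this step the sum is 11.2 kcal/mol and the barrier at B3LYP-D3(BJ)/def2-TZVP 9.5 kcal/mol: 1.7 kcal/mol apart, outside the allowance; taken as it is, the barrier at B3LYP-D3(BJ)/def2-SVP misses that at B3LYP-D3(BJ)/def2-TZVP by 1.1 kcal/mol; this step is itself among the 68 steps counted.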